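Look at the two molecules before anything else. The diene is `C[C:6]([CH:5]=[CH2:4])=[CH2:3]`, a chain of four reacting carbons running C3, C6, C5, C4. Which groups sit on it? C6 carries a methyl group, C5 carries only a hydrogen, and both ends, C3 and C4, are plain methylene ends. The partner is `CN1C(=O)[CH:1]=[CH:2]C1=O`, a ring of five atoms as drawn. Its alkene carbons C1 and C2 each stand next to a carbonyl group, and the nitrogen between the two carbonyl groups bears a methyl group.

What has to happen? The whole change reads `C[C:6]([CH:5]=[CH2:4])=[CH2:3].CN1C(=O)[CH:1]=[CH:2]C1=O>>CN1C(=O)[C@@H:1]2[CH2:4][CH:5]=[C:6](C)[CH2:3][C@@H:2]2C1=O`. C4-C1 forms and C3-C2 forms. C4-C5 drops to a single bond, C6-C3 drops to a single bond, and so does C1-C2, while C5-C6 rises to a double bond. At the transition state the reacting atoms form a ring of six atoms.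

Where is the fork, then? You will find it in the name of the approach and nowhere in the list of bonds. The two paths go by the names endo and exo, they change the same six bonds, and both are drawn with the same product, `CC1=CC[C@H]2C(=O)N(C)C(=O)[C@H]2C1`.

Now close your notes and think as a forecaster who had only these structures. The forecaster reasoned that the carbonyl groups of the imide could overlap with the interior carbons of the diene in the endo arrangement, and that this overlap would stabilise that transition state. The forecaster thought that the exo arrangement would lack this help. It reasoned that any penalty for bringing the imide ring close to the diene should be small for an open-chain diene with unsubstituted ends. The forecaster expected that the endo path would have the lower barrier, and it guessed a definite size for the gap.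

You need a convention before any energy is named: barriers are counted from the separated molecules; unless something else is named they are given in electronic energy, in the gas phase, at ωB97M-V/def2-TZVP//B3LYP-D3(BJ)/def2-SVP. On the question of which barrier lies below the other, the blind forecast that the endo path would have the lower barrier holds: the barrier in electronic energy above the separated molecules at ωB97M-V/def2-TZVP//B3LYP-D3(BJ)/def2-SVP in the gas phase on the exo path, 15.4 kcal/mol, is higher than that on the endo path, 11.2 kcal/mol. And how wide is the gap? The blind forecast of 2.0 kcal/mol for the gap by which the endo path would lie below the other, both barriers taken in electronic energy above the separated molecules at ωB97M-V/def2-TZVP//B3LYP-D3(BJ)/def2-SVP in the gas phase, came out 2.2 kcal/mol too small.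

Put the two barriers on their common zero and you have the verdict of the calculation: the barrier in electronic energy above the separated molecules at ωB97M-V/def2-TZVP//B3LYP-D3(BJ)/def2-SVP in the gas phase of the exo path lies 4.2 kcal/mol above that of the endo path. In short, the endo path is favoured over the exo path, of the paths computed.

What sets the two transition states apart? Begin with a definition: by bond order is meant the Wiberg bond order in the IAO basis, by charge the IAO charge, at B3LYP-D3(BJ)/def2-SVP. As for their place along the way, the transition state is early in both paths. Which of the new bonds has come how far? The optimised structures say that at the endo transition state, C3-C2 and C4-C1 are about equally far along, and likewise C3-C2 and C4-C1 are about equally far along at the exo transition state. Run down the remaining descriptors and you get one line: the two paths are about the same in the mean share of their change in bond order that the two forming bonds have made, the charge on C4, the charge on C3, the charge on C1, the charge on C2 and the synchronicity, all at the transition state.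

What about the far side of the hill? Each path was followed to its own relaxed product structure, and the reaction energy in electronic energy between the separate, relaxed molecules of the two sides at ωB97M-V/def2-TZVP//B3LYP-D3(BJ)/def2-SVP in the gas phase on the exo path, -49.9 kcal/mol, is higher than that on the endo path, -52.2 kcal/mol.

One more check is worth your time, namely the barriers at the level of the geometries themselves: the barrier in electronic energy above the separated molecules at B3LYP-D3(BJ)/def2-SVP in the gas phase on the exo path, 8.8 kcal/mol, is higher than that on the endo path, 4.0 kcal/mol.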